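Thiete step, notes for later. In `CC(C)(C)[C@@H:6]1[C:7](C)=[CH:1][S:3]1>>CC(C)(C)/[CH:6]=[C:7](\C)[CH:1]=[S:3]`, C6 carries a tert-butyl group and one hydrogen, its neighbour C7 carries a methyl group, C1 carries one hydrogen, and S3 has no substituent. The step drawn here, read from left to right, is a four-electron ring opening of a 2H-thiete. The reactant ring has four atoms, S3, C1, C7 and C6, and C6 is its one stereocentre as drawn. Careful with the connections: S3 is bonded to C1 and C6, and the ring double bond lies between C1 and C7. S3-C6 breaks, which opens the ring. C7-C6 rises to a double bond, C1-C7 drops to a single bond, and S3-C1 rises to a double bond. In the open-chain product `C/[C:7]([CH:1]=[S:3])=[CH:6]\C(C)(C)C`, S3 is a terminal sulfur bonded to C1 alone, and the tert-butyl and methyl groups stand cis across C7-C6. On geometries from B3LYP-D3(BJ)/def2-SVP throughout: electronic energies in the gas phase, with barriers from the reactant at its lowest located minimum. -0.2 kcal/mol: by so much this step's barrier moves from M06-2X/def2-TZVP, 30.1 kcal/mol, to ωB97M-V/def2-TZVP, 29.9 kcal/mol. The median move among 106 steps of its class computed alike is 0.0 kcal/mol; the middle eight tenths reach from -0.2 kcal/mol to +0.6 kcal/mol: this step lies at the lower edge of that span. The class's median move, 0.0 kcal/mol, is slight, and the allowance is what counts; for a next step computed alike, put the ωB97M-V/def2-TZVP barrier at the M06-2X/def2-TZVP barrier plus the class's median, allowance 0.6 kcal/mol: eight of ten or more of the counted steps lay inside. By themselves this step's two barriers differ by 0.2 kcal/mol; after the median is added the sum, 30.1 kcal/mol, stands 0.2 kcal/mol away, within the allowance. This step is one of the 106 steps counted.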